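`C[C:7](c1ccccc1)=[N+:9]=[N-:2].[CH:5]#[CH:4]>>C[C@:7]1(c2ccccc2)[N:9]=[N:2][CH:4]=[CH:5]1`

`C[C:7](C#N)=[N+:9]=[N-:2].[CH:5]#[CH:4]>>C[C@:7]1(C#N)[N:9]=[N:2][CH:4]=[CH:5]1`

The two reactions shown share their class: either one, taken from left to right as drawn, is a 1,3-dipolar cycloaddition of a diazo compound to an alkyne.

Same in both: the alkyne, with one hydrogen each on C4 and C5, and a diazo unit in which C7 is double-bonded to N9 and N9 to N2, with a formal positive charge on N9 and a formal negative charge on N2. The left-hand side of the phenyl member and of the cyano member is two molecules: that alkyne and a diazo compound with a methyl group on C7. The right-hand side is one molecule each time, a ring of five atoms running C7, N9, N2, C4, C5, with no formal charges on it. Bond changes, told once for both: C7-C5 forms and N2-C4 forms. C7-N9 drops to a single bond. C5-C4 is a triple bond on the left and a double bond on the right. No pair of atoms joined on the left comes apart on the right. The one group that changes sits on C7: a phenyl group in the phenyl member, a cyano group in the cyano member. That puts it directly on an atom whose bonds change, on both sides: on the left C7 is the diazo carbon, on the right it is the ring carbon bonded to N9 and C5.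

The reaction energies compared are electronic ones, from the single level B3LYP-D3(BJ)/def2-SVP; one definition serves both members: right-hand side less left-hand side, taken between the separate, relaxed molecules of the two sides; in the solvent model no structure is relaxed again: reactants and products stand as optimised in the gas phase; reaction energies are ranked with their signs, the more negative being the lower, and not ranked at 1.0 kcal/mol or less apart.

In the gas phase, -49.6 kcal/mol is computed as the reaction energy of the phenyl member, -48.7 kcal/mol as that of the cyano member; neither is named as the lower, since 0.9 kcal/mol is too close to call.

The phenyl member has a reaction energy of -49.5 kcal/mol in a conductor-like polarizable continuum model of toluene, the cyano member one of -48.4 kcal/mol; the difference comes to 1.1 kcal/mol, and the lower value belongs to the phenyl member.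

Subtracting the phenyl member's reaction energy from the cyano member's gives the energy of a formal exchange: the cyano member's reaction forwards, the phenyl member's backwards.

The step from the gas phase to the conductor-like model of toluene changes the reaction energy of the phenyl member by +0.1 kcal/mol and that of the cyano member by +0.3 kcal/mol; with its sign, the difference is +0.9 kcal/mol before and +1.1 kcal/mol after the change, 0.2 kcal/mol apart.

In this class, where 329 pairs of 315 reactions are counted, a reaction energy shifts by 0.5 kcal/mol in the median, a difference by 0.3 kcal/mol (sizes only); eight in ten differences change by 0.8 kcal/mol at most; of 261 pairs with a lower member in the gas phase, that member is still the lower in the conductor-like model of toluene in 241, the other one in none, and the call is too close in 20; this pair is one of the pairs counted for the class.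

Given a further pair from this class, the difference in the conductor-like model of toluene can be put equal to the one in the gas phase, a rule that is off by 0.8 kcal/mol or less eight times out of ten; the ranking is kept in 241 of 261 ranked pairs; for a single reaction energy the median shift is 0.5 kcal/mol: above a difference's 0.3 kcal/mol, yet under twice that; the 0.8 kcal/mol reflects how the differences scatter, not how accurate the continuum model is.

This pair's own difference changes by 0.2 kcal/mol between the two settings, within the rule's 0.8 kcal/mol; and a ranking is possible in the conductor-like model of toluene (the phenyl member lower) but not in the gas phase.

How often such an estimate holds was counted on some computed cases of the class; for further cases it may hold less often.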